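Only the structures, the bonds that change, the level, the medium and the question lay before the forecaster; no number of the calculation did. The reaction as drawn is `c1ccc([N-:1][N+:7]#[CH:6])cc1.COC[CH:2]=[CH2:8]>>COC[C@H:2]1[N:1](c2ccccc2)[N:7]=[CH:6][CH2:8]1`.

The step drawn here, read from left to right, is a 1,3-dipolar cycloaddition of a nitrile imine to an alkene.

Partner A is `[CH:6]#[N+:7][N-:1]c1ccccc1`, which bears N1, C6 and N7, and partner B is `[CH2:8]=[CH:2]COC`, which bears C2 and C8. N1 bears the phenyl group, C2 bears the methoxymethyl group, and C8 is the methylene end of the alkene. Two bonds form, C6-C8 and N1-C2. C8-C2 drops to a single bond, and C6-N7 drops to a double bond. The product holds a five-membered ring.

Which of the two new contacts should be the shorter at the transition state? The forecaster reasoned that C6 would be the more nucleophilic end of the dipole, and that C8 would carry the larger frontier coefficient of the alkene. It expected the N1-C2 contact to stay the longer of the two, with a phenyl group on one atom and the methoxymethyl group on the other.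

How should the transition state look? The forecaster reasoned that trading two pi bonds for two sigma bonds would make the step strongly exergonic. It concluded that the transition state would be early, with the partners still far apart.

What height should the barrier have? The forecaster judged that the methoxymethyl group would not make the addition particularly fast. It expected the phenyl group on N1 to raise the barrier a little, and it thought the dipole would stay reactive nonetheless. The forecaster concluded with one figure for the barrier above the complex of the two partners.

What does the calculation make of the path? The path has a single stage. The saddle point carries a single imaginary frequency of 333i cm-1, and there the reacting atoms form a ring of five atoms.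

How long is the contact at C6-C8? The optimised structure has C6-C8 measuring 2.31 Å at the transition state. The forecast of 2.20 Å for C6-C8 proved 0.11 Å too short, which counts as a hit. The path closes with C6-C8 measuring 1.51 Å at the product end of the path.

And the contact at N1-C2? The same structure has N1-C2 measuring 2.48 Å at the transition state. The forecast of 2.45 Å for N1-C2 proved 0.03 Å too short, which counts as a hit. Next along the path comes N1-C2 measuring 1.47 Å at the product end of the path.

The charges are IAO charges and the bond orders are of Wiberg's kind, in the IAO basis, at B3LYP-D3(BJ)/def2-SVP. With that settled, how far have the new bonds come? The calculation assigns C6-C8 with a bond order of 0.26 at the transition state and N1-C2 with a bond order of 0.17. Among the bonds already drawn in the partners stand C6-N7 with a bond order of 2.13, C8-C2 with a bond order of 1.70 and N7-N1 with a bond order of 1.42. C6-C8 stands at 25% of its change in bond order, and N1-C2 stands at 18% of its change in bond order. The two forming bonds have made 22% of their change in bond order on average. The blind forecast that the transition state would be early holds: this is an early transition state.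

Which motion carries the system across the saddle point? C6-C8 makes up 82% of the stretching of the two forming bonds in the imaginary mode, and N1-C2 makes up 18% of the stretching of the two forming bonds in the imaginary mode.

How is the charge shared between the partners at that point? The computed structure has a net charge of 0.01 e on partner A at the transition state and a net charge of -0.01 e on partner B at the transition state.

What does it cost to get there? Unless something else is named, an energy here is a free energy (harmonic, 1 atm) at ωB97M-V/def2-TZVP on geometries from B3LYP-D3(BJ)/def2-SVP in the gas phase and a barrier is counted from the complex of the two partners. Each partner has to take on its new shape. The electronic distortion energy of partner B at B3LYP-D3(BJ)/def2-SVP in the gas phase, 3.5 kcal/mol, is smaller than that of partner A, 9.9 kcal/mol. The 9.9 kcal/mol of electronic energy to distort partner A, the 3.5 kcal/mol of electronic energy to distort partner B and the electronic interaction energy of -11.0 kcal/mol between them add up to the barrier of 2.4 kcal/mol in electronic energy above the separated molecules at B3LYP-D3(BJ)/def2-SVP in the gas phase.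

For the climb itself the calculation gives a 13.7 kcal/mol barrier at ωB97M-V/def2-TZVP//B3LYP-D3(BJ)/def2-SVP in the gas phase, in free energy (harmonic, 1 atm), above the complex of the two partners. The blind forecast of 17.0 kcal/mol for the barrier in free energy (harmonic, 1 atm) above the complex of the two partners at ωB97M-V/def2-TZVP//B3LYP-D3(BJ)/def2-SVP in the gas phase proved 3.3 kcal/mol too high.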